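The question: at what point of its path does the saddle point of the step `[BH3-:9][NH3+:4].CC(=O)N(C)[C@@H](C)[CH:3]=[O:6]>>[BH2:9][NH2:4].CC(=O)N(C)[C@@H](C)[CH2:3][OH:6]` lie, how does that go with the reaction energy, and where does this step stand among its like?

Two bonds have to form, H4-O6 and H9-C3, and two have to break, H4-N4 and B9-H9. C3-O6 drops to a single bond. The step drawn here, read from left to right, is a transfer of two hydrogens from an amine borane to a carbonyl group.

The amine borane `[BH3-:9][NH3+:4]` is one molecule with a single bond between B9 and N4. As drawn, B9 carries a formal negative charge and three hydrogens, H9 among them, and N4 carries a formal positive charge and three hydrogens, H4 among them. The two hydrogens that travel therefore sit on neighbouring atoms, one on boron and one on nitrogen. Beyond its hydrogens, each of these two atoms bears only the other, and the amine borane holds no carbon at all.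

The carbonyl partner `CC(=O)N(C)[C@@H](C)[CH:3]=[O:6]` is an aldehyde. C3 bears one hydrogen, is doubly bonded to O6, and is attached to one further carbon. That neighbouring carbon is a stereocentre, and it carries a hydrogen, a methyl group and a nitrogen. This nitrogen is in turn substituted by a methyl group and an acetyl group, which makes it the nitrogen of a tertiary amide, and it stands two bonds from C3. O6 carries no substituent in the aldehyde. The acetyl group holds a second carbonyl group, which is drawn alike on both sides of the arrow.

In the step, H9 passes from B9 to C3 and H4 passes from N4 to O6. Boron and nitrogen each give up one hydrogen, and carbon and oxygen each take up one. The products are `[BH2:9][NH2:4]`, where B9 and N4 each keep two hydrogens and carry no formal charge, and `CC(=O)N(C)[C@@H](C)[CH2:3][OH:6]`, a primary alcohol. C3 there bears two hydrogens, the former H9 and the one it had in the aldehyde, and O6 bears the former H4. The stereocentre, the amide nitrogen and the acetyl group are drawn with the same substituents as in the aldehyde.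

Counted from the complex of the two partners, the energies are electronic, at B3LYP-D3(BJ)/def2-SVP in the gas phase; how far a bond has come is measured by the share made of its change in Wiberg bond order from end to end of the path. This step's barrier is 9.9 kcal/mol and its reaction energy -20.1 kcal/mol. At the saddle point H4-O6 measures 1.42 Å (bond order 0.26), H9-C3 measures 1.35 Å (bond order 0.47), H4-N4 measures 1.13 Å (bond order 0.63) and B9-H9 measures 1.39 Å (bond order 0.47). 40%: so far, on the mean, the four forming and breaking bonds have come at the saddle point; over 166 steps of the class, computed alike, the median is 38%, and the middle eight tenths run from 34% to 40%: this step lies at the upper edge of that span, within a point of its end. Halved at the median of their reaction energies, -16.4 kcal/mol, these steps show a median of 36% at the saddle points of the more downhill half and of 39% in the other half: in this class the bonds have come less far at the saddle points of the more downhill steps; this step is of the more downhill half. Three classes computed alike, in the order of their median reaction energies, each with that median and with the median of how far the bonds have come at its saddle points: 88 steps of the kind an allylboration of an aldehyde: -35.9 kcal/mol, 38%; this step's own class, 166 steps: -16.4 kcal/mol, 38%; 37 steps of the kind a five-centre loss of nitrous acid from a nitroalkane: +18.9 kcal/mol, 61%. Eight of ten or more of the steps of this step's class keep within 4 points of its median; allow for as much on a next step of the class; less far the more downhill that next step is.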